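In `C/[N:3]=[C:5](\C)[CH-:6][N+:8]#[C:7]c1cccc(F)c1>>C[n:3]1[c:5](C)[cH:6][n:8][c:7]1-c1cccc(F)c1` the one bond to be made is C7-N3, and no bond is drawn as broken.

The step drawn here, read from left to right, is a ring closure of a C-imidoyl nitrile ylide to an imidazole.

What is the reactant? It holds an open chain of five atoms, in the order N3, C5, C6, N8, C7. N3 is joined to C5 by a double bond and N8 to C7 by a triple bond. C6 carries the negative formal charge and N8 the positive one.

What sits on the two ends of the new bond? N3 bears a methyl group. C7 bears a phenyl ring with a fluorine meta to C7.

What sits on the atoms between them? C5 carries another methyl group, C6 one hydrogen, and N8 no substituent.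

What is the product? It is a neutral imidazole with a five-membered ring, closed by C7-N3.

Which other bonds change as drawn? In a Kekulé drawing of the product, C6-C5 rises to a double bond, C5-N3 drops to a single bond, and C7-N8 goes from triple to double.

One level serves throughout, B3LYP-D3(BJ)/def2-SVP, and the energies are electronic; every barrier is taken from the reactant at its lowest located minimum; a solvent model enters by single points alone, on the geometries optimised in the gas phase. From the gas phase to a conductor-like polarizable continuum model of acetonitrile this step's barrier goes from 1.3 kcal/mol to 2.0 kcal/mol, and the shift is +0.7 kcal/mol. In the class as counted, 64 steps, a median shift of +0.9 kcal/mol is found, and a span of +0.4 kcal/mol to +1.3 kcal/mol for eight of ten; this step belongs to those counted and lies within that span. Should a further step of the class come up, add 0.9 kcal/mol to the value in the gas phase, and the result estimates that step's barrier in the conductor-like model of acetonitrile; the margin that goes with the estimate is 0.5 kcal/mol (so far does the span reach from its median); the margin speaks of the shift alone and leaves open whether the continuum model is right; at 0.5 kcal/mol the margin is over half of the median's 0.9 kcal/mol: the rule says which way the barrier shifts rather than how far. Taking this step as the case, 1.3 kcal/mol plus 0.9 kcal/mol is 2.2 kcal/mol; the calculation in the conductor-like model of acetonitrile gives 2.0 kcal/mol; the two lie 0.2 kcal/mol apart, inside the margin; with nothing added the gap would be 0.7 kcal/mol.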